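Which bonds have to be made, and which broken, in `[F:7][C:9][F:1].COC(C)(C)[C:8]#[CH:6]>>COC(C)(C)[C:8]1=[CH:6][C:9]1([F:7])[F:1]`? As drawn, from left to right, this step is an addition of a singlet carbene to an alkyne (a cyclopropene forms). Look at the labels and you can answer: C9-C6 and C9-C8 form, both at the one carbon C9, and no bond breaks. What does C9 bring? In the first molecule, difluorocarbene, C9 carries F7 and F1 and nothing else. And the second molecule? It is a terminal alkyne: C6 bears one hydrogen, and C8 bears a carbon that holds two methyl groups and a methoxy group. C6-C8, the triple bond of the alkyne, drops to a double bond. What do you get? You get a three-membered ring of C9, C6 and C8, with that double bond inside the ring. Both fluorine atoms stand on C9, and the carbon with the methoxy group stands outside the ring, on C8. The barriers told here are electronic energies, all at B3LYP-D3(BJ)/def2-SVP; a barrier is counted from the separated molecules; the geometries are those optimised in the gas phase, and a solvent model enters by single-point energies on them. This step has a barrier of 4.9 kcal/mol in the gas phase and one of 6.2 kcal/mol in a conductor-like polarizable continuum model of acetonitrile, a shift of +1.3 kcal/mol with the change of medium. With 112 steps of this class counted, the same change of medium shifts the barrier by +1.3 kcal/mol in the median, and by +0.8 kcal/mol to +1.7 kcal/mol in eight of ten; this step belongs to those counted and lies within that span. Should a further step of the class come up, the estimate of the barrier in the conductor-like model of acetonitrile is the value in the gas phase plus 1.3 kcal/mol; the margin on that is 0.5 kcal/mol, the farthest that the span runs from its median; that margin is on the change of medium alone. For the step at hand, 4.9 kcal/mol plus 1.3 kcal/mol gives 6.2 kcal/mol, the very value computed in the conductor-like model of acetonitrile, to the tenth; had nothing been added, 1.3 kcal/mol would lie between the two. B3LYP-D3(BJ)/def2-SVP puts this step's gas-phase barrier too low: on the same geometries ωB97M-V/def2-TZVP gives 12.0 kcal/mol.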